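Start with the reactant, `COC(=O)[CH2:8][C:5]1([N+:3](C)(C)[O-:7])CCC1`. C5 is a carbon of a four-membered ring, and it carries N3 and C8 on top of its two ring bonds, with no hydrogen of its own. N3 bears two methyl groups and O7, with a formal plus charge on N3 and a formal minus charge on O7: an amine oxide. C8 is a methylene carbon between C5 and the methyl ester group, and H8 is one of its two hydrogens. The whole step as drawn: `COC(=O)[CH2:8][C:5]1([N+:3](C)(C)[O-:7])CCC1>>COC(=O)[CH:8]=[C:5]1CCC1.C[N:3](C)[OH:7]`. The step drawn here, read from left to right, is a Cope elimination.

One reactant gives two products. O7 takes H8 from C8: H8-O7 forms and H8-C8 breaks. C5-N3 breaks in the same step, and C8-C5 rises to a double bond. Of the three drawn changes at hydrogen and nitrogen, one is a bond made and two are bonds lost. New in `COC(=O)[CH:8]=[C:5]1CCC1` is the double bond C8-C5: C5 now bears no nitrogen, and C8 keeps one hydrogen beside the ester group. In `C[N:3](C)[OH:7]`, O7 now bears the former H8, and neither N3 nor O7 carries a formal charge.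

The class here is one where one molecule passes through the saddle point; the barriers stand above the reactant at its lowest located minimum, and B3LYP-D3(BJ)/def2-SVP supplied energies, geometries and harmonic frequencies, for an ideal gas at 298.15 K and 1 atm. Three terms lead from the electronic barrier to the free energy of activation: zero-point energy, thermal enthalpy, and minus the temperature times the entropy, each as a change. A correction of -3.3 kcal/mol leads from this step's barrier of 10.1 kcal/mol in electronic energy to 6.8 kcal/mol in free energy. Four in five corrections among 86 counted steps of this class fall between -5.5 kcal/mol and -3.5 kcal/mol; the median is -4.5 kcal/mol; the step told here lies over that range. With only the electronic barrier of a further step in hand: take off 4.5 kcal/mol, keep 1.0 kcal/mol as margin; at least four of five counted steps lay inside. Checked on this step itself: 5.6 kcal/mol from the rule, 6.8 kcal/mol from the calculation, a distance of 1.2 kcal/mol, outside the margin.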